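Start with the groups on the reacting atoms, and read them off this reaction: `O/[CH:8]=[CH:7]\O.C=[CH:3][O:6]N>>C=[CH:3][CH:8](O)[CH:7](O)[O:6]N`. The class of this step gathers steps that start from two molecules, drawn from a public data set and recomputed at one level, in each of which, as here, a carbon-carbon bond forms, a carbon-oxygen bond forms, a carbon-oxygen bond breaks and a carbon-carbon double bond becomes a single bond. The class takes in which changing bonds share an atom and leaves out all else in a structure; in size the members go up to 10 non-hydrogen atoms.

What is the first molecule? It is a chain of two carbons, C7 and C8, joined by a double bond, and each of these carbons bears one hydroxyl group and one hydrogen. And the second molecule? It is a vinyl group bound through C3 to O6, and O6 carries an amino group. C3 bears one hydrogen and a methylene end, joined to it by a double bond. Count the atoms other than hydrogen and you find four in each molecule. Which reacting atoms does each molecule bring? The first brings the bonded pair C7 and C8, the second the bonded pair C3 and O6.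

Now, which bonds change? C3-C8 forms, and this new carbon-carbon bond joins the two molecules. O6-C7 forms as well, a new carbon-oxygen bond between them. C3-O6 breaks. C7-C8 drops to a single bond. What shape do the reacting atoms take at the saddle point? There C3, C8, C7 and O6 form a ring of four atoms. What is new in the product? It is an open chain of four carbons, in which C8 bears the vinyl group through C3, and C7 bears the amino-bearing oxygen O6.

B3LYP-D3(BJ)/def2-SVP for energies, geometries and harmonic frequencies alike, ideal gases at 298.15 K and 1 atm each; in this class two molecules meet at the saddle point, and barriers count from the separated molecules. From electronic to Gibbs free energy a barrier adds three changes: zero-point energy, thermal enthalpy, and entropy times minus the temperature. +14.0 kcal/mol: that is the correction of this step, whose barrier is 47.0 kcal/mol in electronic energy and 61.0 kcal/mol in free energy. At the saddle point the two partners travel and tumble as one body; the free motion that is lost shows in the entropy term, +14.6 kcal/mol by itself. +12.6 kcal/mol is the median correction over 170 of the class's steps, and +9.8 kcal/mol to +14.2 kcal/mol holds four in five of them; the step told here lies inside that range. A margin of 2.8 kcal/mol around the electronic barrier plus 12.6 kcal/mol took in at least four in five of these steps: keep it for a further step. For this step the sum is 59.6 kcal/mol, the computed barrier 61.0 kcal/mol: a gap of 1.4 kcal/mol, inside the margin.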